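Groups on the reacting atoms first, in `C[N:5]=[N+:1]=[N-:3].CS(=O)(=O)[C:7](C)=[CH2:9]>>CS(=O)(=O)[C@:7]1(C)[N:3]=[N:1][N:5](C)[CH2:9]1`: C7 carries a methyl group and the methylsulfonyl group, C9 is a bare methylene end, N5 carries a methyl group, and N3 is the bare terminal nitrogen. N1 sits between N3 and N5. Partner A is `C[N:5]=[N+:1]=[N-:3]`, which bears N1, N3 and N5, and partner B is `[CH2:9]=[C:7](C)S(C)(=O)=O`, which bears C7 and C9. The step drawn here, read from left to right, is a 1,3-dipolar cycloaddition of an azide to an alkene.

Two bonds form, N5-C9 and N3-C7, and the product is a five-membered ring of N1, N3, N5, C7 and C9. N5-N1 drops to a single bond, and C9-C7 drops to a single bond.

What would one expect from this drawing? The forecaster mistook N3 for the nucleophilic end of partner A, which in an azide is the substituted nitrogen, here N5, and reasoned that C9 should be the electrophilic carbon of partner B. From its mistake about N3 it reasoned that the nucleophilic end and the electrophilic carbon would not meet on this path and that the orbital pairing would help neither new bond much. The forecaster expected the methyl and sulfonyl groups on C7 to keep N3 at a distance. It thought that N5 could come closer to the open methylene end C9. N5-C9 should therefore be the more advanced of the two bonds at the transition state. The forecaster guessed a length for each, with N3-C7 the longer. The forecaster expected a barrier raised by the poor orbital match that it had wrongly inferred, by the two groups on the attacked carbon C7 and by the lost conjugation between the sulfonyl group and the alkene.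

How long are the forming bonds at the transition state? The optimised structure has 2.09 Å for N5-C9 and 2.24 Å for N3-C7 at the transition state. The forecast of 2.15 Å for N5-C9 proved 0.06 Å too long, which counts as a hit. The forecast of 2.35 Å for N3-C7 proved 0.11 Å too long, which counts as a hit.

How far has each bond come? The charges are IAO charges and the bond orders are of Wiberg's kind, in the IAO basis, at B3LYP-D3(BJ)/def2-SVP. In the calculation I get N5-C9 with a bond order of 0.36 at the transition state and N3-C7 with a bond order of 0.30. N5-C9 has made 37% of its change in bond order, and N3-C7 has made 30% of its change in bond order. Inside the two partners the bonds stand at N5-N1 with a bond order of 1.44, C9-C7 with a bond order of 1.54 and N1-N3 with a bond order of 2.13. The two forming bonds come with a synchronicity of 0.90 at the transition state. The blind forecast that N5-C9 would be further along than N3-C7 at the transition state has the numbers leaning in its favour: they put N5-C9 ahead, though not by enough on every measure for a firm call.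

Where on the path does this lie? The two forming bonds have made 34% of their change in bond order on average at the transition state, and this is an early transition state. The path runs in one stage.

Which partner gives up charge? Partner A has given up 0.04 e of charge at the transition state, and partner B has taken up 0.04 e of charge at the transition state.

Now the energies. The level is ωB97M-V/def2-TZVP//B3LYP-D3(BJ)/def2-SVP in the gas phase, the energies are given in electronic energy and a barrier is counted from the separated molecules, unless something else is named. What does it cost to bend each partner into shape? The electronic distortion energy of partner A at B3LYP-D3(BJ)/def2-SVP in the gas phase, 19.4 kcal/mol, is larger than that of partner B, 10.1 kcal/mol. Against that stands an electronic interaction energy of -19.6 kcal/mol between the two distorted partners at the transition state at B3LYP-D3(BJ)/def2-SVP in the gas phase.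

How high is the step? The calculation gives a 16.2 kcal/mol barrier at ωB97M-V/def2-TZVP//B3LYP-D3(BJ)/def2-SVP in the gas phase, in electronic energy, above the separated molecules. The blind forecast of 21.0 kcal/mol for the barrier in electronic energy above the separated molecules at ωB97M-V/def2-TZVP//B3LYP-D3(BJ)/def2-SVP in the gas phase proved 4.8 kcal/mol too high. The step ends with a reaction energy of -33.2 kcal/mol at ωB97M-V/def2-TZVP//B3LYP-D3(BJ)/def2-SVP in the gas phase, in electronic energy, between the separate, relaxed molecules of the two sides.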